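`CC(C)/[CH:1]=[S+:8]/[O-:2].C[C:4](c1ccoc1)=[CH2:7]`

We change one group on C4: it is 3-furyl in one member and methoxy in the other. Let us draw the 3-furyl reaction on the board: `CC(C)/[CH:1]=[S+:8]/[O-:2].C[C:4](c1ccoc1)=[CH2:7]>>CC(C)[C@@H:1]1[S:8][O:2][CH2:7][C@@:4]1(C)c1ccoc1`. The methoxy member starts from the same partner, `CC(C)/[CH:1]=[S+:8]/[O-:2]`, with `CO[C:4](C)=[CH2:7]` as the alkene. C7 is the methylene end of that alkene, and C4 is its substituted end, carrying the methyl group and the group we vary. In the methoxy member C4 is bound to an oxygen atom; in the 3-furyl member it is bound to a carbon of a five-membered ring.

Now we read the drawing. C1-C4 forms and O2-C7 forms, closing a ring of five atoms through C1, S8, O2, C7 and C4. C1-S8 drops to a single bond, and C4-C7 drops to a single bond. The formal charges on S8 and O2 are gone in the product. The changed group therefore sits on an atom that gains a bond.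

How high is the barrier with each group? How do the two new bonds respond, and what happens to the charges on C4 and C7?

We fix our convention for energies here: energies are given in electronic energy at ωB97M-V/def2-TZVP//B3LYP-D3(BJ)/def2-SVP in the gas phase and a barrier is counted from the separated molecules, unless something else is named. Each member's transition state is the endo one; the exo paths are not compared here. Endo and exo go by the alkene's methyl group here, and not by its ether or aryl group. In the calculation, from the methoxy member to the 3-furyl member the barrier in electronic energy above the separated molecules at ωB97M-V/def2-TZVP//B3LYP-D3(BJ)/def2-SVP in the gas phase goes down by 8.2 kcal/mol, from 29.9 kcal/mol to 21.7 kcal/mol.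

Let us look at each transition state, with one more convention on the board: bond orders are Wiberg bond orders in the IAO basis and charges are IAO charges, at B3LYP-D3(BJ)/def2-SVP. The changed group stands on C4. The bond to ask about now is C1-C4. C1-C4 at the transition state of the 3-furyl member, 2.33 Å, is longer than that bond at the transition state of the methoxy member, 2.23 Å. Then we take O2-C7, the other new bond, at the methylene end of the alkene. O2-C7 at the transition state of the 3-furyl member, 1.99 Å, is shorter than that bond at the transition state of the methoxy member, 2.04 Å.

How evenly do the two bonds change in the methoxy member? Here O2-C7 and C1-C4 are about equally far along at the transition state of the methoxy member. And where does each transition state sit along the path? We find that the transition state of the methoxy member is central, and that the transition state of the 3-furyl member is early.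

Next we turn to the charges, with C4 at the top of the board. The charge on C4 at the transition state of the 3-furyl member, -0.03 e, is more negative than that at the transition state of the methoxy member, 0.17 e. At the methylene end, the charge on C7 at the transition state of the methoxy member, -0.23 e, is more negative than that at the transition state of the 3-furyl member, -0.16 e. On the partner's side, the two members are about the same in the charge on C1 and the charge on O2, all at the transition state.

Where does each step end? The reaction energy in electronic energy between the separate, relaxed molecules of the two sides at ωB97M-V/def2-TZVP//B3LYP-D3(BJ)/def2-SVP in the gas phase for the methoxy member, -26.6 kcal/mol, is higher than that for the 3-furyl member, -31.6 kcal/mol.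

Does the barrier go along with the C1-C4 distance at the transition state?

In this pair the lower barrier in electronic energy above the separated molecules at ωB97M-V/def2-TZVP//B3LYP-D3(BJ)/def2-SVP in the gas phase goes with the longer C1-C4 distance at the transition state.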